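`[N-:6]=[N+:8]=[O:9].CS(=O)(=O)/[CH:5]=[CH:4]/C`

Start with what you can read off the drawing. In the alkene, C5 carries a methylsulfonyl group and C4 carries a methyl group. In the other partner, N8 sits in the middle, with N6 at one end and O9 at the other. Here is the step: `[N-:6]=[N+:8]=[O:9].CS(=O)(=O)/[CH:5]=[CH:4]/C>>CS(=O)(=O)[C@@H:5]1[O:9][N:8]=[N:6][C@H:4]1C`. As drawn, from left to right, this step is a 1,3-dipolar cycloaddition of nitrous oxide to an alkene. The new bonds are O9-C5 and N6-C4, and C5-C4 drops to a single bond, as does N8-O9. The product carries a five-membered ring.

What would you expect from the structures alone? The forecaster reasoned that this dipole was a very poor one with an unusually stable ground state. It thought the dipole would resist bending into the geometry of the transition state. The forecaster judged that resistance to be the main source of the barrier. The alkene should help somewhat. The forecaster reasoned that the methylsulfonyl group would make C4 the electrophilic end of the double bond. It expected N6 to be the nucleophilic end of the dipole, which is probably a mistake, since in nitrous oxide that end is usually taken to be the oxygen. On the forecaster's premise, pairing N6 with C4 and O9 with C5 should lower the barrier against a plain alkene. And the reaction energy? The forecaster reasoned that trading a carbon-carbon pi bond and a weak dipole pi bond for two sigma bonds would release energy. It expected the weak ring linkage and the lost conjugation of alkene and sulfonyl group to cost some of that back.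

Now to the calculation. From here on, energies are given in electronic energy at ωB97M-V/def2-TZVP//B3LYP-D3(BJ)/def2-SVP in the gas phase and a barrier is counted from the separated molecules, unless something else is named. How high is the saddle point? The calculation gives a barrier that comes to 30.7 kcal/mol in electronic energy above the separated molecules at ωB97M-V/def2-TZVP//B3LYP-D3(BJ)/def2-SVP in the gas phase. The blind forecast of 27.0 kcal/mol for the barrier in electronic energy above the separated molecules at ωB97M-V/def2-TZVP//B3LYP-D3(BJ)/def2-SVP in the gas phase lies 3.7 kcal/mol under the calculated value.

From where do you count, though? The separated molecules are one zero, and the complex of the two partners is another. Take the complex as your zero and you get a barrier that comes to 34.3 kcal/mol in electronic energy above the complex of the two partners at ωB97M-V/def2-TZVP//B3LYP-D3(BJ)/def2-SVP in the gas phase. Next comes the gap between the two zeros, taken at the level that supplied the geometries. Counted from the complex of the two partners the barrier in electronic energy at B3LYP-D3(BJ)/def2-SVP in the gas phase is 5.7 kcal/mol higher than counted from the separated molecules. One caution: in a basis of this size each partner borrows the other's basis functions once the two are close, which lowers the complex and the transition state by a few kcal/mol against the separated molecules (basis-set superposition).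

Now return to the separated molecules as your zero and change only the level. With the geometries kept, the barrier in electronic energy above the separated molecules in the gas phase, always with the saddle point and the minima on both sides as optimised at B3LYP-D3(BJ)/def2-SVP, comes to 24.8 kcal/mol at B3LYP-D3(BJ)/def2-SVP, 28.7 kcal/mol at B3LYP-D3(BJ)/def2-TZVP, 28.3 kcal/mol at PBE0-D3(BJ)/def2-TZVP, 29.9 kcal/mol at ωB97X-D/def2-SVP and 30.7 kcal/mol at ωB97M-V/def2-TZVP. What does each step amount to? Stay with the same functional first: set against B3LYP-D3(BJ)/def2-SVP, B3LYP-D3(BJ)/def2-TZVP//B3LYP-D3(BJ)/def2-SVP raises the barrier, counted from the separated molecules, by 3.9 kcal/mol; both barriers are in electronic energy in the gas phase. Then change the functional too: set against B3LYP-D3(BJ)/def2-SVP, PBE0-D3(BJ)/def2-TZVP//B3LYP-D3(BJ)/def2-SVP raises the barrier, counted from the separated molecules, by 3.5 kcal/mol; both barriers are in electronic energy in the gas phase. One more comparison completes the set: set against B3LYP-D3(BJ)/def2-SVP, ωB97X-D/def2-SVP//B3LYP-D3(BJ)/def2-SVP raises the barrier, counted from the separated molecules, by 5.1 kcal/mol; both barriers are in electronic energy in the gas phase.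

Where does the step lead? You find a reaction energy that comes to -11.9 kcal/mol in electronic energy between the separate, relaxed molecules of the two sides at ωB97M-V/def2-TZVP//B3LYP-D3(BJ)/def2-SVP in the gas phase. The blind forecast of -13.0 kcal/mol for the reaction energy in electronic energy between the separate, relaxed molecules of the two sides at ωB97M-V/def2-TZVP//B3LYP-D3(BJ)/def2-SVP in the gas phase lies 1.1 kcal/mol under the calculated value and counts as a hit. The path has a reaction energy that comes to -8.2 kcal/mol in electronic energy between the minima at the two ends of the path at ωB97M-V/def2-TZVP//B3LYP-D3(BJ)/def2-SVP in the gas phase. It also has a reaction energy that comes to -3.5 kcal/mol in electronic energy between the minima at the two ends of the path at B3LYP-D3(BJ)/def2-SVP in the gas phase.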